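The pair to keep apart: `C[BH-:5](C)[N+:3](c1cccc(Cl)c1)=[CH2:1]>>C[B:5](C)[N:3](c1cccc(Cl)c1)[CH3:1]` and `CCC[N+:3]([BH-:5](C)C)=[CH2:1]>>CCC[N:3]([B:5](C)C)[CH3:1]`. As drawn, from left to right, either reaction is a hydride shift from boron to carbon in the Lewis adduct of a borane and an imine.

One change separates the two structures: the group on N3. The 3-chlorophenyl member carries a benzene ring there, bonded to N3 through a ring carbon, with chlorine meta to that carbon; the propyl member carries an unbranched three-carbon chain, bonded through its terminal carbon. The rest of the drawing is shared. In each reactant N3 bears a formal positive charge and is double-bonded to the methylene carbon C1. N3 is also bonded to B5, which bears a formal negative charge, two methyl groups and the hydrogen H5. In both members H5 passes from boron to carbon: H5-C1 forms, B5-H5 breaks, and C1-N3 drops to a single bond. N3 is the end of neither the bond that forms nor the bond that breaks. The changed group is bonded to N3, one atom away from C1 and from B5. In each product C1 and H5 belong to a methyl group on N3, B5 has three neighbours, its two methyl groups and N3, and the formal charges are gone.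

The barriers are given in electronic energy, in the gas phase; gaps of 1.0 kcal/mol or less are left uncalled; the zero of both barriers is the reactant at its lowest located minimum; each structure is the one optimised at B3LYP-D3(BJ)/def2-SVP, whatever the level of its energy. The barriers at B3LYP-D3(BJ)/def2-SVP are 24.6 kcal/mol for the 3-chlorophenyl member and 28.1 kcal/mol for the propyl member; between the two lies a gap of 3.5 kcal/mol, the 3-chlorophenyl member being the lower. For the 3-chlorophenyl member the barrier at ωB97M-V/def2-TZVP is 24.9 kcal/mol, for the propyl member it is 27.5 kcal/mol; between the two lies a gap of 2.6 kcal/mol, the 3-chlorophenyl member being the lower. The barriers move by +0.3 kcal/mol for the 3-chlorophenyl member and by -0.6 kcal/mol for the propyl member between B3LYP-D3(BJ)/def2-SVP and ωB97M-V/def2-TZVP; taken as the propyl member's barrier less the 3-chlorophenyl member's, the gap is +3.5 kcal/mol at B3LYP-D3(BJ)/def2-SVP and +2.6 kcal/mol at ωB97M-V/def2-TZVP, a move of 0.9 kcal/mol. With 115 pairs of 80 reactions of this class counted, by size, the median move is 0.7 kcal/mol for a barrier and 0.8 kcal/mol for a gap, and eight gaps of ten move by 1.5 kcal/mol or less; the order that is called at B3LYP-D3(BJ)/def2-SVP, in 75 pairs, stands at ωB97M-V/def2-TZVP in 65, is turned round in none and is too close to call in 10; the count takes in this pair too. Turning to a further pair of the class, the estimate of the gap at ωB97M-V/def2-TZVP is the gap at B3LYP-D3(BJ)/def2-SVP, to within 1.5 kcal/mol in eight cases of ten; a barrier by itself moves by 0.7 kcal/mol in the median, no further than a gap (0.8 kcal/mol); these numbers are on the change of level alone, not on how true either level is. Here the gap moves by 0.9 kcal/mol, which is within the allowance of 1.5 kcal/mol; the pair's order holds: the 3-chlorophenyl member has the lower barrier at B3LYP-D3(BJ)/def2-SVP and at ωB97M-V/def2-TZVP.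

How often such an estimate holds was counted on some computed cases of the class; for further cases it may hold less often.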